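I want the bonds, and I read them off the drawing: `C[N+:1](=[CH2:8])[N-:5]C(=O)c1ccccc1.FC(F)[C:4]#[CH:2]>>C[N:1]1[CH2:8][CH:2]=[C:4](C(F)F)[N:5]1C(=O)c1ccccc1`. C8-C2 forms. N5-C4 forms. C8-N1 drops to a single bond. C2-C4 drops to a double bond. In the drawn reactant N1 carries the formal plus charge and N5 the formal minus charge. Both charges are gone in the drawn product. The methyl group stands on N1, the benzoyl group on N5 and the difluoromethyl group on C4. The product holds a five-membered ring.

The step drawn here, read from left to right, is a 1,3-dipolar cycloaddition of an azomethine imine to an alkyne.

Now my questions. How high is the climb to the saddle point? Which kind of energy do I quote? From which starting point do I count? I fix my reference now. What follows is electronic energy at ωB97M-V/def2-TZVP on geometries from B3LYP-D3(BJ)/def2-SVP in the gas phase, with each barrier counted from the separated molecules, wherever nothing else is named. The calculation puts the saddle point at a barrier of 9.9 kcal/mol above the separated molecules, in electronic energy at ωB97M-V/def2-TZVP//B3LYP-D3(BJ)/def2-SVP in the gas phase. That is my reference number.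

I keep the saddle point and change the kind of energy. Zero-point energy is the next term. The saddle point then carries a barrier of 10.7 kcal/mol above the separated molecules, in electronic energy with zero-point energy at ωB97M-V/def2-TZVP//B3LYP-D3(BJ)/def2-SVP in the gas phase. I move one term on. Here I write down a barrier of 10.4 kcal/mol above the separated molecules, in enthalpy at ωB97M-V/def2-TZVP//B3LYP-D3(BJ)/def2-SVP in the gas phase. Free energy is my next stop. For it I note a barrier of 23.7 kcal/mol above the separated molecules, in free energy (harmonic, 1 atm) at ωB97M-V/def2-TZVP//B3LYP-D3(BJ)/def2-SVP in the gas phase. Now the low modes. Their treatment leaves me with a barrier of 24.6 kcal/mol above the separated molecules, in free energy (low modes after Grimme, 1 atm) at ωB97M-V/def2-TZVP//B3LYP-D3(BJ)/def2-SVP in the gas phase.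

The standard state is the last thing I change. The standard state of a free energy for dissolved species is the fixed reference concentration, unit molarity, at which each species is counted. On that footing I note a barrier of 21.9 kcal/mol above the separated molecules, in free energy (harmonic, 1 M) at ωB97M-V/def2-TZVP//B3LYP-D3(BJ)/def2-SVP in the gas phase. The low-mode treatment on the same footing comes to a barrier of 22.7 kcal/mol above the separated molecules, in free energy (low modes after Grimme, 1 M) at ωB97M-V/def2-TZVP//B3LYP-D3(BJ)/def2-SVP in the gas phase.

Until now every count began at the separated molecules. Where else can I start? The two partners also form a complex, and that minimum sits at the reactant end of the path. Counted from it, the saddle point stands at a barrier of 12.6 kcal/mol above the complex of the two partners, in electronic energy at ωB97M-V/def2-TZVP//B3LYP-D3(BJ)/def2-SVP in the gas phase. I keep that zero and take a barrier of 15.2 kcal/mol above the complex of the two partners, in free energy (harmonic, 1 atm) at ωB97M-V/def2-TZVP//B3LYP-D3(BJ)/def2-SVP in the gas phase. The low-mode treatment gives a barrier of 14.2 kcal/mol above the complex of the two partners, in free energy (low modes after Grimme, 1 atm) at ωB97M-V/def2-TZVP//B3LYP-D3(BJ)/def2-SVP in the gas phase.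

How far apart do the two zeros lie? Counted from the complex of the two partners the barrier in electronic energy at B3LYP-D3(BJ)/def2-SVP in the gas phase is 5.4 kcal/mol higher than counted from the separated molecules. Keep basis-set superposition in mind: with a double-zeta basis, partners that sit close use each other's basis functions, so the complex and the saddle point both come out a few kcal/mol too low relative to the separated molecules.

Where does the step lead? The step shows a -55.6 kcal/mol reaction energy between the minima at the two ends of the path, in electronic energy at B3LYP-D3(BJ)/def2-SVP in the gas phase. It also shows a -57.4 kcal/mol reaction energy between the minima at the two ends of the path, in electronic energy at ωB97M-V/def2-TZVP//B3LYP-D3(BJ)/def2-SVP in the gas phase.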